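Which bonds have to be made and which broken in `CCC[C:2]([CH:4]=[CH2:6])=[CH2:3].FC(F)[CH:8]=[O:1]>>CCC[C:2]1=[CH:4][CH2:6][O:1][C@@H:8](C(F)F)[CH2:3]1`? Two new bonds form: C3-C8 joins a methylene end of the diene to the carbonyl carbon of the aldehyde, and C6-O1 joins the other methylene end to the carbonyl oxygen. No bond breaks outright. Of the bonds already present, C8-O1 drops to a single bond, C3-C2 drops to a single bond, C4-C6 drops to a single bond, and C2-C4 rises to a double bond.

What do these changes build? Read around the product, C2, C4, C6, O1, C8 and C3 close a ring of six atoms. That ring carries the propyl chain on C2 and the difluoromethyl group on C8, and its double bond is C2-C4.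

As drawn, from left to right, this step is a hetero-Diels-Alder reaction of a diene with a heterodienophile.

Where does the saddle point of this step come from? The saddle point and the minima on both sides were optimised at B3LYP-D3(BJ)/def2-SVP, and every other level here is a single point on those geometries. At the saddle point the reacting atoms form a ring of six atoms. Its shape is endo, with the difluoromethyl group as the reference group.

How high is the barrier, and how far does that number differ from level to level? Unless something else is named, an energy here is an electronic energy at B3LYP-D3(BJ)/def2-SVP in the gas phase and a barrier is counted from the separated molecules.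

Which way does each single point shift the barrier, and by how much? Start with the first of the single points. With B3LYP-D3(BJ)/def2-SVP as the reference, B3LYP/6-31G(d)//B3LYP-D3(BJ)/def2-SVP gives a barrier, counted from the separated molecules, that is 6.2 kcal/mol higher, in electronic energy in the gas phase. The dispersion term comes next. At B3LYP-D3(BJ)/def2-SVP, in electronic energy, the D3(BJ) dispersion term lowers the barrier, counted from the separated molecules, by 7.0 kcal/mol. Then another functional enters, with two basis sets. With B3LYP-D3(BJ)/def2-SVP as the reference, M06-2X/6-311+G(d,p)//B3LYP-D3(BJ)/def2-SVP gives a barrier, counted from the separated molecules, that is 4.3 kcal/mol higher, in electronic energy in the gas phase. The second basis set comes straight after it. With B3LYP-D3(BJ)/def2-SVP as the reference, M06-2X/def2-TZVP//B3LYP-D3(BJ)/def2-SVP gives a barrier, counted from the separated molecules, that is 5.9 kcal/mol higher, in electronic energy in the gas phase. One single point remains. With B3LYP-D3(BJ)/def2-SVP as the reference, PBE0-D3(BJ)/def2-TZVP//B3LYP-D3(BJ)/def2-SVP gives a barrier, counted from the separated molecules, that is 1.1 kcal/mol higher, in electronic energy in the gas phase.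

What are the barriers themselves, taken in the same order of levels? On the geometries optimised at B3LYP-D3(BJ)/def2-SVP, the saddle point's and those of the minima on both sides, the barrier in electronic energy above the separated molecules in the gas phase comes to 11.1 kcal/mol at B3LYP-D3(BJ)/def2-SVP, 17.3 kcal/mol at B3LYP/6-31G(d), 18.1 kcal/mol at B3LYP/def2-SVP, 15.4 kcal/mol at M06-2X/6-311+G(d,p), 17.0 kcal/mol at M06-2X/def2-TZVP and 12.2 kcal/mol at PBE0-D3(BJ)/def2-TZVP.

What separates the two sides of the step in energy once both are relaxed? The reference stands at a reaction energy that comes to -36.4 kcal/mol in electronic energy between the separate, relaxed molecules of the two sides at B3LYP-D3(BJ)/def2-SVP in the gas phase. The first single point gives a reaction energy that comes to -29.6 kcal/mol in electronic energy between the separate, relaxed molecules of the two sides at B3LYP/6-31G(d)//B3LYP-D3(BJ)/def2-SVP in the gas phase. The next one yields a reaction energy that comes to -30.0 kcal/mol in electronic energy between the separate, relaxed molecules of the two sides at B3LYP/def2-SVP//B3LYP-D3(BJ)/def2-SVP in the gas phase. Then comes a reaction energy that comes to -35.8 kcal/mol in electronic energy between the separate, relaxed molecules of the two sides at M06-2X/6-311+G(d,p)//B3LYP-D3(BJ)/def2-SVP in the gas phase. After it stands a reaction energy that comes to -34.6 kcal/mol in electronic energy between the separate, relaxed molecules of the two sides at M06-2X/def2-TZVP//B3LYP-D3(BJ)/def2-SVP in the gas phase. The remaining single point brings a reaction energy that comes to -36.9 kcal/mol in electronic energy between the separate, relaxed molecules of the two sides at PBE0-D3(BJ)/def2-TZVP//B3LYP-D3(BJ)/def2-SVP in the gas phase.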